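Two azomethine ylides meet the same alkene, `C/[CH:4]=[CH:7]\OC(F)(F)F`, which carries a methyl group on C4 and a trifluoromethoxy group on C7. The ylide `C=C/[CH:9]=[N+:5](/[CH2-:6])C` has a vinyl group on C9, and the ylide `[CH2-:6]/[N+:5](C)=[CH:9]/C(C)=O` has an acetyl group on that same carbon. In both, N5 stands between C9 and the methylene end C6 and bears a methyl group of its own. The varied group therefore sits directly on a reacting atom, one end of the dipole. For the vinyl member the whole step is drawn as `C=C/[CH:9]=[N+:5](\C)[CH2-:6].C/[CH:4]=[CH:7]\OC(F)(F)F>>C=C[C@H:9]1[N:5](C)[CH2:6][C@@H:7](OC(F)(F)F)[C@H:4]1C`. Bonds C9-C4 and C6-C7 form and close a ring of five atoms, and the acetyl member differs only in the group on C9.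

From the structures the forecaster reasoned that the alkene would be on the electron-rich side and that its filled orbital would engage the empty orbital of the ylide. Anything that lowers that empty orbital should speed the reaction. An acetyl group on C9 was expected to lower it and, probably mistakenly, to make C9 a good electrophilic terminus: the group stabilises negative charge on C9, which leaves C6 as the likelier electrophilic end. A vinyl group was expected to spread the ylide charge over a longer chain and, mistakenly, to raise that orbital, which the added conjugation in fact lowers. The forecaster concluded that the acetyl member would have the lower barrier by a clear gap.

The setting, unless another is named: electronic energy, ωB97M-V/def2-TZVP//B3LYP-D3(BJ)/def2-SVP, the gas phase, with a barrier measured from the separated molecules. The blind forecast that the acetyl member would have the lower barrier does not hold: the barrier in electronic energy above the separated molecules at ωB97M-V/def2-TZVP//B3LYP-D3(BJ)/def2-SVP in the gas phase for the acetyl member, 6.1 kcal/mol, is higher than that for the vinyl member, 1.3 kcal/mol. As to the size of the gap, the blind forecast of 4.0 kcal/mol for the gap by which the acetyl member would lie below the other, both barriers taken in electronic energy above the separated molecules at ωB97M-V/def2-TZVP//B3LYP-D3(BJ)/def2-SVP in the gas phase, came out 8.8 kcal/mol too large. In the calculation, the barrier in electronic energy above the separated molecules at ωB97M-V/def2-TZVP//B3LYP-D3(BJ)/def2-SVP in the gas phase of the vinyl member lies 4.8 kcal/mol below that of the acetyl member. Alongside this, the barrier in electronic energy above the separated molecules at B3LYP-D3(BJ)/def2-SVP in the gas phase for the acetyl member, 2.3 kcal/mol, is higher than that for the vinyl member, -1.6 kcal/mol.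

The optimised transition state of the vinyl member is endo, and that of the acetyl member is endo, with its carbonyl group turned s-cis to the reacting C9-N5 double bond beside it. Charges are IAO charges and bond orders are Wiberg bond orders in the IAO basis, at B3LYP-D3(BJ)/def2-SVP. The transition state is early in both members, and the two members are about the same in the mean share of their change in bond order that the two forming bonds have made, the charge on C7 and the synchronicity, all at the transition state.

The varied group stands on C9, the next atom to look at. At this carbon, the charge on C9 at the transition state of the acetyl member, -0.18 e, is more negative than that at the transition state of the vinyl member, -0.12 e. Its partner in the new bond C9-C4 is C4, which carries -0.16 e on C4 at the transition state of the acetyl member against -0.18 e on C4 at the transition state of the vinyl member. At the end of the step, the reaction energy in electronic energy between the separate, relaxed molecules of the two sides at ωB97M-V/def2-TZVP//B3LYP-D3(BJ)/def2-SVP in the gas phase for the acetyl member, -61.3 kcal/mol, is higher than that for the vinyl member, -69.0 kcal/mol.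

C6, the methylene end of the dipole, is one end of the new bond C6-C7. At this atom, the charge on C6 at the transition state of the vinyl member, -0.24 e, is more negative than that at the transition state of the acetyl member, -0.19 e. Does the barrier go along with the charge on C6 at the transition state?

In this pair the lower barrier in electronic energy above the separated molecules at ωB97M-V/def2-TZVP//B3LYP-D3(BJ)/def2-SVP in the gas phase goes with the more negative charge on C6 at the transition state.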